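`C/[N+:7]([CH2-:6])=[CH:9]\C#N.CO[CH:5]=[CH2:4]`

Let us begin with the bonds. Two new bonds have to be made: C9-C4 forms, and C6-C5 forms. Look at the partners and you see where these atoms sit. In `C/[N+:7]([CH2-:6])=[CH:9]\C#N` the nitrogen N7 carries a methyl group and a formal positive charge; on one side of it stands the methylene carbon C6 with a formal negative charge, on the other side the carbon C9, which bears the cyano group. In `CO[CH:5]=[CH2:4]` the two alkene carbons are C4, the methylene end, and C5, which bears the methoxy group. What comes out? Join C9 to C4 and C6 to C5, and you close a ring of five atoms, the one you see in `CO[C@H:5]1[CH2:6][N:7](C)[C@@H:9](C#N)[CH2:4]1`. Within that ring C4-C5 and N7-C9 each drop to a single bond, and the formal charges on N7 and C6 are gone.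

The saddle point for this step has the endo shape. It was located, along with the minima on both sides, at B3LYP-D3(BJ)/def2-SVP in the gas phase. Every other level you will meet today is a single point on those geometries.

Now the questions. How high is the barrier? And how does that number differ when you ask another level about the same step? Before any energy, you need the convention: the level is B3LYP-D3(BJ)/def2-SVP in the gas phase and the energies are given in electronic energy, unless something else is named; a barrier is counted from the separated molecules.

Take the shifts one at a time, starting with the level that shares its functional and its basis set with the geometry's own. As the calculation has it, in electronic energy in the gas phase, the change from B3LYP-D3(BJ)/def2-SVP to B3LYP/def2-SVP//B3LYP-D3(BJ)/def2-SVP raises the barrier, counted from the separated molecules, by 7.2 kcal/mol. What of the next level, with another functional and the same basis set? There, in electronic energy in the gas phase, the change from B3LYP-D3(BJ)/def2-SVP to PBE0-D3(BJ)/def2-SVP//B3LYP-D3(BJ)/def2-SVP moves the barrier, counted from the separated molecules, by 1.0 kcal/mol, which counts as about the same. And the remaining level, which differs in functional and in basis set alike? For it, in electronic energy in the gas phase, the change from B3LYP-D3(BJ)/def2-SVP to ωB97X-D/def2-TZVP//B3LYP-D3(BJ)/def2-SVP raises the barrier, counted from the separated molecules, by 4.8 kcal/mol.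

With the shifts in your notes, you can write down the barriers themselves. The starting value, at the geometry's own level, is a barrier of 4.6 kcal/mol in electronic energy above the separated molecules at B3LYP-D3(BJ)/def2-SVP in the gas phase. The calculation then gives a barrier of 11.8 kcal/mol in electronic energy above the separated molecules at B3LYP/def2-SVP//B3LYP-D3(BJ)/def2-SVP in the gas phase. Next in your list comes a barrier of 3.6 kcal/mol in electronic energy above the separated molecules at PBE0-D3(BJ)/def2-SVP//B3LYP-D3(BJ)/def2-SVP in the gas phase. The entry that completes the list is a barrier of 9.4 kcal/mol in electronic energy above the separated molecules at ωB97X-D/def2-TZVP//B3LYP-D3(BJ)/def2-SVP in the gas phase.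

What about the energy of the ring closure as a whole? Here too, keep the levels in the same order. The computed value to start from is a -52.9 kcal/mol reaction energy in electronic energy between the separate, relaxed molecules of the two sides at B3LYP-D3(BJ)/def2-SVP in the gas phase. Beside it you put a -46.4 kcal/mol reaction energy in electronic energy between the separate, relaxed molecules of the two sides at B3LYP/def2-SVP//B3LYP-D3(BJ)/def2-SVP in the gas phase. Then you have a -62.5 kcal/mol reaction energy in electronic energy between the separate, relaxed molecules of the two sides at PBE0-D3(BJ)/def2-SVP//B3LYP-D3(BJ)/def2-SVP in the gas phase. To close, note a -57.9 kcal/mol reaction energy in electronic energy between the separate, relaxed molecules of the two sides at ωB97X-D/def2-TZVP//B3LYP-D3(BJ)/def2-SVP in the gas phase.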